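`N(C(N1c2c([cH:1][c:8](-[c:3]3[n:6](nc[cH:5]3)[CH3:2])[c:7](C=O)n2)CCC1)=O)c1cc(c(C#N)cn1)NCCOC`
`FC(F)(c1cc(cc(CN(C)C(=O)[c:14]2[c:9](-[c:12]3[c:10]([CH3:15])ccc[cH:11]3)[cH:16]ccn2)c1)C(F)(F)F)F`
`Nc1nccc(n1)-c1[nH:23][c:20]([c:19](C(=O)NCc2ccccc2)c1)-[c:21]1[cH:17]c(Cl)cc[c:24]1[CH3:22]`

Start with the ring system: a pyridine carrying a cyano group and a methoxyethylamino chain connects through a urea to a second pyridine, which is fused to a saturated six-membered ring, and the urea's other nitrogen sits inside that saturated ring. The second pyridine also holds a five-membered pyrazole through the single bond C3-C8, and all of this together is `N(C(N1c2c([cH:1][c:8](-[c:3]3[n:6](nc[cH:5]3)[CH3:2])[c:7](C=O)n2)CCC1)=O)c1cc(c(C#N)cn1)NCCOC`, compound P. Both geometries and energies were computed with a neural network potential named OrbMol v2. Around C3-C8 of compound P, C5 bears a hydrogen, N6 bears a methyl group, C1 bears a hydrogen and C7 bears an acyl carbon. That acyl carbon belongs to a formyl group, and the pyrazole's other nitrogen stands one atom away from N6, with no substituent.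

Second molecule: a pyridine and a benzene ring, joined by the single bond C12-C9, in `FC(F)(c1cc(cc(CN(C)C(=O)[c:14]2[c:9](-[c:12]3[c:10]([CH3:15])ccc[cH:11]3)[cH:16]ccn2)c1)C(F)(F)F)F`, compound Q. Around C12-C9 of compound Q, C14 bears an acyl carbon, C16 bears a hydrogen, C10 bears a methyl group and C11 bears a hydrogen. Here the acyl carbon starts an amide whose nitrogen holds a methyl group and a benzyl group, and that benzyl ring has two trifluoromethyl groups on it.

Third molecule: a five-membered pyrrole and a benzene ring, joined by the single bond C21-C20, in `Nc1nccc(n1)-c1[nH:23][c:20]([c:19](C(=O)NCc2ccccc2)c1)-[c:21]1[cH:17]c(Cl)cc[c:24]1[CH3:22]`, compound R. Around C21-C20 of compound R, C17 bears a hydrogen, C24 bears a methyl group, N23 bears a hydrogen and C19 bears an acyl carbon. The acyl carbon opens a benzyl amide, the benzene ring also has a chlorine, and the pyrrole's far side holds an aminopyrimidine, attached to the carbon bonded to N23.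

These molecules differ in more than the groups next to the axis. Still, the axis itself is what I want to compare, and the ring pairing reads straight off the drawings: compounds P and R each put a five-membered ring against a six-membered ring, while compound Q puts two six-membered rings together. The step, each time, is a biaryl-type turn through the plane. Next, I track which edge meets which on the way through, molecule by molecule.

At the saddle point N6 of compound P faces C1 and C5 faces C7. Where N6 of compound P passes C1, the nearest approach is H2···H1 at 2.02 Å. The twist about C3-C8 of compound P moves from about 60° through 3° in the transition structure to about 65°.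

At the transition state C10 of compound Q faces C16 and C11 faces C14. Where C10 of compound Q passes C16, H15···H16 closes to 1.93 Å at the transition state. At the transition state the angle between the two ring planes of compound Q comes to 1°; it is about 90° in the first minimum and about 65° in the second minimum.

Going through the plane brings C24 of compound R past N23 and C17 past C19. Where C24 of compound R passes N23, H22···H23 closes to 1.93 Å in the transition structure. In the first minimum the twist of one ring against the other of compound R is about 60°, at the transition state 2°, in the second minimum about 60°.

Note to self on where the energies come from. The potential imitates ωB97M-V with def2-TZVPD. With the geometry of all three passages written down, how do the barriers rank? The scale is gas-phase electronic energy, from the starting form. The first entry in my notes is a 4.9 kcal/mol barrier for compound R, and the next is a climb of 10.5 kcal/mol to the saddle point for compound P. The last entry reads a saddle point 17.2 kcal/mol above the start for compound Q. One starting conformer of each molecule was followed. End minus start of compound P comes to 0.1 kcal/mol, and the two count as level. The end of compound R lies at 0.0 kcal/mol against the start, which counts as level. The barriers rise in the order compound R, compound P, compound Q. The end of compound Q lies 1.5 kcal/mol above the start. One way over the top was found per molecule, and others may exist.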